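The forecaster had before it only the two drawn structures, the list of bonds that change, the level of theory and the medium; no energy, no distance and no bond order of the calculation was available to it. The starting compound `N[c:9]1[cH:7][nH][c:8](O)[cH:5]1` is a five-membered ring with one ring nitrogen. C8 carries the hydroxyl group and is bonded to that nitrogen, C7 is the carbon on the other side of the nitrogen, C9 carries the amino group, and C5 lies between C9 and C8. In the product `N[C:9]1=[CH:5][C@:8]2(O)N[C@H:7]12` the bond C8-C7 forms across the nitrogen and no bond breaks. The five-membered ring is thereby divided into a three-membered ring of C8, the nitrogen and C7, and a four-membered ring of C9, C5, C8 and C7. The whole step reads `N[c:9]1[cH:5][c:8](O)[nH][cH:7]1>>N[C:9]1=[CH:5][C@:8]2(O)N[C@H:7]12`.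

The forecaster reasoned that a closure of this kind involves four electrons and would be unfavourable in orbital terms when driven thermally. It reasoned further that the stabilisation of the cyclic conjugated system would be given up while two small rings are built. The hydroxyl group on C8 and the amino group on C9 were thought to help only a little. From this the forecaster concluded that the product should lie high above the starting compound, and that the transition state should therefore look like the product. The forecaster pictured the two carbons already swung toward each other, and it expected their separation to be still beyond that of an ordinary single bond. The forecaster held that the barrier should be of the size needed to turn a simple five-membered heteroaromatic ring into its bicyclic isomer.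

The geometry comes next. The calculation locates a saddle point in which the reacting atoms C7 and C8 form a ring of three atoms with the bridging nitrogen, and it shows a C8-C7 distance of 1.88 Å at the transition state. At the far end of the path the calculation gives a C8-C7 distance of 1.48 Å at the product end of the path. For the electronic side, by bond order is meant the Wiberg bond order in the IAO basis, by charge the IAO charge. The new bond has a bond order of 0.49 for C8-C7 at the transition state, and C8-C7 stands at 47% of its change in bond order. The neighbouring ring bonds at the same point show a bond order of 1.01 for C8-C5, a bond order of 1.51 for C9-C5 and a bond order of 1.05 for C9-C7. As for the course of these changes, along the path the bonds change in one stage. The two carbons that join carry charges of opposite sign: the calculation gives 0.27 e on C8 at the reactant end of the path and -0.20 e on C7. At the saddle point it gives 0.42 e on C8 at the transition state and -0.31 e on C7.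

The question of height remains. For the energies, the level is B3LYP-D3(BJ)/def2-SVP in the gas phase and the energies are given in electronic energy, unless something else is named; a barrier is counted from the minimum at the reactant end of the path. The calculation gives a reaction energy of 70.3 kcal/mol in electronic energy between the minima at the two ends of the path at B3LYP-D3(BJ)/def2-SVP in the gas phase. For the climb to the saddle point, on this one geometry the barrier in electronic energy above the minimum at the reactant end of the path in the gas phase comes to 82.2 kcal/mol at M06-2X/def2-TZVP, 81.0 kcal/mol at ωB97M-V/def2-TZVP and 83.9 kcal/mol at B3LYP-D3(BJ)/def2-SVP.

The verdicts can now be taken item by item. On the separation of the two carbons: the blind forecast of 2.05 Å for C8-C7 at the transition state came out 0.17 Å too long. On the place of the saddle point along the path: the blind forecast that the transition state would be late does not hold: this is a central transition state. On the height: the blind forecast of 66.0 kcal/mol for the barrier in electronic energy above the minimum at the reactant end of the path at B3LYP-D3(BJ)/def2-SVP in the gas phase came out 17.9 kcal/mol too low.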